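Student: How high is the barrier in `C[CH-:5]/[NH+:3]=[C:8](/N)[C@:7]1(C)O[CH2:1]1>>C[CH:5]1[NH:3][C:8](N)=[C:7](C)O[CH2:1]1`, and what does its transition state look like?

Tutor: Seeing these structures, the forecaster thought of a zwitterion: a carbanion at C5 conjugated into an iminium at N3 and C8. Let us check the drawing before we follow that thought any further. N3 joins C5 to C8, and C5 carries a methyl group. C8 carries an amino group. C7 belongs to the epoxide and is bonded to C8, a methyl group, the ring oxygen and C1. The epoxide is a three-membered ring. In the step, C5-C1 forms, C1-C7 breaks, N3-C8 drops to a single bond, and C8-C7 rises to a double bond. The product is a six-membered ring holding one oxygen and one nitrogen.

Now back to the forecast. The forecaster reasoned that the nucleophilic carbon C5 would attack the methylene carbon C1 and expel C7. It argued that the electron pair of the breaking bond would flow into the new double bond, while the iminium would collapse to a neutral enamine. The forecaster judged that two opposing influences would decide the barrier. Displacing a carbon at a methylene should be costly, since the leaving carbon should be a poor nucleofuge and the orbital alignment should be only fair. Against that cost, the forecaster counted the opening of the epoxide and the change from a high-energy zwitterion to a neutral alkene. It concluded that the step should run strongly downhill and that the transition state should be early. The forecaster expected the forming bond to be still long at the saddle point, and the breaking bond should be stretched past a normal single bond. The forecaster guessed one figure for the barrier and one for each of those two lengths.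

Let us turn to the energies. Energies are given in electronic energy at ωB97M-V/def2-TZVP//B3LYP-D3(BJ)/def2-SVP in the gas phase, unless something else is named, and a barrier is counted from the minimum at the reactant end of the path. The overall step comes to a reaction energy of -63.5 kcal/mol in electronic energy between the minima at the two ends of the path at ωB97M-V/def2-TZVP//B3LYP-D3(BJ)/def2-SVP in the gas phase. Next comes the height you asked about. The calculation gives a barrier in electronic energy above the minimum at the reactant end of the path at ωB97M-V/def2-TZVP//B3LYP-D3(BJ)/def2-SVP in the gas phase that comes to 32.8 kcal/mol. The blind forecast of 18.0 kcal/mol for the barrier in electronic energy above the minimum at the reactant end of the path at ωB97M-V/def2-TZVP//B3LYP-D3(BJ)/def2-SVP in the gas phase was 14.8 kcal/mol too low. The path runs in one stage.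

Take the forming bond next. The optimised structure has C5-C1 at 2.58 Å at the transition state. The forecast of 2.25 Å for C5-C1 was 0.33 Å too short. This bond ends up with C5-C1 at 1.54 Å at the product end of the path. The breaking bond is the other length to look at. Along the path it has C1-C7 at 1.49 Å at the reactant end of the path and C1-C7 at 1.83 Å at the transition state. The forecast of 2.05 Å for C1-C7 was 0.22 Å too long.

That leaves the look of the saddle point, and for this we need two more kinds of quantity. Charges are IAO charges and bond orders are Wiberg bond orders in the IAO basis, at B3LYP-D3(BJ)/def2-SVP. Each charge is best read beside the same atom's charge at the start. The computed path has a charge of -0.17 e on C5 at the reactant end of the path and a charge of -0.16 e on C5 at the transition state. For the methylene carbon it has a charge of -0.08 e on C1 at the reactant end of the path and a charge of -0.16 e on C1 at the transition state.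

The bond orders come next. The two bonds that form and break carry a C5-C1 bond order of 0.32 and a C1-C7 bond order of 0.53. Two of the bonds between them carry a C5-N3 bond order of 1.25 and a C8-C7 bond order of 1.29.

How far have the bonds come? C5-C1 has covered 31% of the way to its product bond order, and C1-C7 has covered 44% of the way to its product bond order. On average the two forming and breaking bonds stand at 38% of their change in bond order, with a synchronicity of 0.82 at the transition state. The blind forecast that the transition state would be early holds: the saddle point is early.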